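`COc1cccc([C:7]#[CH:2])c1.C[S:5][OH:8]`

An aryl ring sits on C7 of the triple bond, and C2 at the other end carries one hydrogen; the ring holds a methoxy group meta to the alkyne. In the second molecule, S5 bears a methyl group and O8, and O8 bears H8. The reaction as drawn is `COc1cccc([C:7]#[CH:2])c1.C[S:5][OH:8]>>COc1cccc([C:7](=[CH2:2])[S@@:5](C)=[O:8])c1`.

The step drawn here, read from left to right, is a syn addition of a sulfenic acid to an alkyne over five centres, giving the vinyl sulfoxide.

Which molecules stand on each side? On the left stand two: the terminal alkyne `C#Cc1cccc(OC)c1` and the sulfenic acid `CSO`. On the right stands one, the vinyl sulfoxide `C=C(c1cccc(OC)c1)[S@@](C)=O`.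

Which bonds are new, and which are gone? Two bonds form, C7-S5 and C2-H8, and one breaks, O8-H8. H8 passes from O8 to C2. C2-C7 is a triple bond on the left and is drawn as a double bond on the right.

What stands at each reacting atom on the product side? C7 carries the aryl ring, S5 and, by its double bond, C2. C2 is a methylene end, with the former H8 beside its original hydrogen. S5 carries the methyl group, C7 and O8, and O8 is joined to sulfur by a double bond as drawn. S5 is a stereocentre, drawn in one configuration.

All energies are electronic energies in the gas phase; the two levels differ in how the energy is computed, not in the structures: the geometries are those of B3LYP-D3(BJ)/def2-SVP; each reaction energy is taken between the separate, relaxed molecules of the two sides.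

For this step the calculation gives a reaction energy of -27.3 kcal/mol at B3LYP-D3(BJ)/def2-SVP and of -33.1 kcal/mol at B3LYP-D3(BJ)/def2-TZVP: the reaction energy shifts by -5.8 kcal/mol.

In this class, with 289 steps counted, the median shift is -5.9 kcal/mol, with eight of ten between -6.6 kcal/mol and -4.5 kcal/mol; this step, one of those counted, lies inside that span.

Given a further step of the class, its reaction energy at B3LYP-D3(BJ)/def2-SVP less 5.9 kcal/mol stands for the one at B3LYP-D3(BJ)/def2-TZVP; 1.4 kcal/mol is the margin (how far that span reaches from its median); it is the shift's spread that the margin measures: how near either level comes to the true value is another matter.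

On this step: -27.3 kcal/mol less 5.9 kcal/mol gives -33.2 kcal/mol, against -33.1 kcal/mol at B3LYP-D3(BJ)/def2-TZVP, 0.1 kcal/mol away, inside the margin.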